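`COC(=O)C[C:2]([C:7](C)=[CH2:1])=[N+:9]=[N-:5]`

C1-N5 is the one bond that has to form in `COC(=O)C[C:2]([C:7](C)=[CH2:1])=[N+:9]=[N-:5]>>COC(=O)C[C:2]1=[C:7](C)[CH2:1][N:5]=[N:9]1`. As drawn, from left to right, this step is a 1,5-electrocyclisation of a vinyldiazo compound to a 3H-pyrazole.

Does anything have to break? No bond has to break outright, but the drawing moves other bonds. C1-C7 and C2-N9 drop to single bonds and C7-C2 rises to a double bond. N9-N5 is drawn double on both sides, so the drawing alone leaves its fate open.

What sits on the reacting atoms? C1 is a methylene end, C7 carries a methyl group, and C2 carries a methylene group bearing the ester group. N5 is the terminal nitrogen, drawn with a formal negative charge next to the positive N9. C1 and N5 are the two ends of a chain that runs through C7, C2 and N9, so joining them closes a ring. The product is drawn with a five-membered ring holding two nitrogens.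

How close have the two ends come at the saddle point? The optimised structure has a C1-N5 distance of 2.22 Å at the transition state. The ring itself has a C1-N5 distance of 1.47 Å at the product end of the path.

Does anything stand between reactant and product along the way? The path has a single stage.

From here on, charges are IAO charges and bond orders are Wiberg bond orders in the IAO basis. How far has the new bond come on that measure? C1-N5 stands at 38% of its change in bond order at the transition state, and the saddle point has C1-N5 with a bond order of 0.44.

What about the bonds along the chain? The same structure has C1-C7 with a bond order of 1.44, C7-C2 with a bond order of 1.36 and N9-N5 with a bond order of 2.09.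

Where between reactant and product does this structure lie? The saddle point is early.

Does charge pass between the two atoms that join? The calculation starts from C1 with a charge of -0.34 e at the reactant end of the path and N5 with a charge of -0.13 e. The saddle point has C1 with a charge of -0.35 e at the transition state and N5 with a charge of -0.10 e.

How high is the climb, and where does the step end? What follows is electronic energy at B3LYP-D3(BJ)/def2-SVP in the gas phase wherever nothing else is named, with each barrier counted from the reactant at its lowest located minimum. Reaching the saddle point takes a 24.8 kcal/mol barrier in electronic energy above the reactant at its lowest located minimum at B3LYP-D3(BJ)/def2-SVP in the gas phase. The step ends with a -9.3 kcal/mol reaction energy in electronic energy between the reactant and the product, each at its lowest located minimum at B3LYP-D3(BJ)/def2-SVP in the gas phase.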